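The bonds to be made in `CC(C)/[CH:9]=[S+:1]/[O-:6].CC(=O)[C:8](C)=[CH2:7]>>CC(=O)[C@:8]1(C)[C@@H:9](C(C)C)[S:1][O:6][CH2:7]1` are C9-C8 and O6-C7, and the bonds to be reduced in order are the drawn double bonds C9-S1 and C8-C7. As drawn, from left to right, this step is a 1,3-dipolar cycloaddition of a sulfine (a thiocarbonyl oxide) to an alkene.

The sulfine is the three-atom partner: C9 is doubly bonded to S1, and S1 carries O6, with a formal positive charge on S1 and a formal negative charge on O6. C9 bears one hydrogen and an isopropyl group. The alkene is the two-atom partner, a ketone whose carbon-carbon double bond stands next to its carbonyl group. C7 is a methylene end with two hydrogens, and C8 bears a methyl group and an acetyl group, the carbonyl carbon of which is bonded directly to C8.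

The new connections join the ends of the two units: C9 of the sulfine joins C8, the substituted alkene carbon, and O6 joins the methylene end C7. C9-S1 drops to a single bond, and C8-C7 drops to a single bond. No bond breaks outright, and S1-O6 is drawn as a single bond on both sides of the arrow. The product carries no formal charges. Its ring runs from C8 through C9, S1, O6 and C7 back to C8: five atoms, three of them from the sulfine and two from the alkene, with sulfur and oxygen as neighbours. O6 has one neighbour in the sulfine and two in the product. C8 ends with four carbon neighbours: the methyl carbon, the acetyl carbonyl carbon, C7 and C9. C9 ends with its hydrogen, its isopropyl group, S1 and C8. Both of these atoms are stereocentres, each drawn with a defined configuration. The acetyl and isopropyl groups stay outside the ring, on the neighbouring ring atoms C8 and C9, and the acetyl carbonyl group is drawn unchanged on both sides. At the saddle point the reacting atoms form a ring of five atoms, and the shape is exo, with the acetyl carbonyl group s-trans to the reacting double bond C8-C7.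

A bond's progress is the share made of its change in Wiberg bond order from end to end of the path; the energies, electronic, in the gas phase, at B3LYP-D3(BJ)/def2-SVP, count from the complex of the two partners. The barrier comes to 15.9 kcal/mol, the reaction energy to -24.5 kcal/mol. At the saddle point C9-C8 measures 2.39 Å (bond order 0.30) and O6-C7 measures 1.93 Å (bond order 0.46).

At the saddle point the two forming bonds have come 39% of their way on the mean; its class, 299 steps computed alike, has a median of 37%, with eight of ten from 33% to 39%: this step lies at the upper edge of that span, within a point of its end. These steps split at their median reaction energy, -30.6 kcal/mol: the more downhill half has its saddle points at a median of 36%, the other half at 38%: in this class the bonds have come less far at the saddle points of the more downhill steps; this step is of the less downhill half. The 87 classes computed alike, cut in three by their median reaction energies: in the most downhill third (-107.9 kcal/mol to -31.5 kcal/mol) the classes' saddle points lie at a median of 27%, in the middle third at 39%, in the third at the uphill end (-9.5 kcal/mol to +39.7 kcal/mol) at 51%; this step's class, at -30.6 kcal/mol, is of the middle third; for related steps textbooks know this direction, the more downhill the earlier the saddle point, as the Hammond postulate. On a next step of this step's class allow for 4 points to either side of the class's median: eight of ten or more of its steps lie within that; less far the more downhill that next step is. Oxidised sulfur needs a larger basis than def2-SVP. With the geometries unchanged, a better level, ωB97M-V/def2-TZVP, gives this step a barrier of 24.3 kcal/mol and a reaction energy of -20.8 kcal/mol. At ωB97M-V/def2-TZVP the median reaction energy for this step's class would be about -27 kcal/mol in place of -30.6 kcal/mol.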